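Which bonds have to be made and broken in `COC(=O)[C:9]#[N+:8][N-:4]C.CS(=O)(=O)[C:5]#[N:2]>>COC(=O)[c:9]1[n:8][n:4](C)[c:5](S(C)(=O)=O)[n:2]1`?

Two bonds have to be made, C9-N2 and N4-C5, and the drawing shows no bond that breaks outright. As drawn, from left to right, this step is a 1,3-dipolar cycloaddition of a nitrile imine to a nitrile. Take the left side one molecule at a time. The nitrile imine `C[N-:4][N+:8]#[C:9]C(=O)OC` holds an open chain of three atoms, C9, N8 and N4: C9 is triply bonded to N8, and N8, with a formal plus charge, is singly bonded to N4, with a formal minus charge. C9 carries a methyl ester group through its carbonyl carbon, and N4 carries a methyl group. The nitrile `CS(=O)(=O)[C:5]#[N:2]` is methanesulfonyl cyanide: C5 is triply bonded to N2, C5 is attached to the sulfur of a methylsulfonyl group, and N2 is the bare end of the molecule. The new bond C9-N2 joins the ester-bearing carbon to that bare nitrogen, and the new bond N4-C5 joins the methylated nitrogen to the sulfonyl-bearing carbon. Neither triple bond of the left side is drawn on the right side, and each of those two atom pairs stays bonded as a link of the new ring. On the right side stands `COC(=O)[c:9]1[n:2][c:5](S(C)(=O)=O)[n:4](C)[n:8]1`, a five-membered ring running C9, N8, N4, C5, N2, with three nitrogens and two carbons, uncharged as drawn.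

One set of geometries, optimised at B3LYP-D3(BJ)/def2-SVP, serves both levels; electronic energies in the gas phase are used throughout; reaction energies are differences between the separate, relaxed molecules of the two sides. This step's reaction energy reads -95.0 kcal/mol at B3LYP-D3(BJ)/def2-SVP and -95.4 kcal/mol at ωB97M-V/def2-TZVP: the reaction energy shifts by -0.4 kcal/mol. For this class (63 counted steps), the shift has its median at -1.9 kcal/mol; -3.8 kcal/mol to -0.7 kcal/mol holds eight of ten; this step is among those counted and lies over that span. As to a further step of the class, the class's rule gives its reaction energy at ωB97M-V/def2-TZVP as the one at B3LYP-D3(BJ)/def2-SVP less 1.9 kcal/mol, allowing 1.9 kcal/mol, as far as that span reaches from the median; the margin tells how well the one level can stand in for the other in this class, not how accurate either is. Worked on this step, -95.0 kcal/mol less 1.9 kcal/mol makes -96.9 kcal/mol; the calculation at ωB97M-V/def2-TZVP has -95.4 kcal/mol; 1.5 kcal/mol apart, inside the margin; a step beyond the span's end nearer the median can still lie inside the margin, which is the span's longer side.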